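I look at the drawing: `C/[N:7]=[N+:3](\C)[N-:9]C(=O)C(F)(F)F.c1cc([C:5]#[CH:1])co1>>C[N:7]1[N:3](C)[N:9](C(=O)C(F)(F)F)[C:5](c2ccoc2)=[CH:1]1`. The forecaster's first thought was of a three-nitrogen dipole that would meet a terminal alkyne on a furan ring. The step drawn here, read from left to right, is a 1,3-dipolar cycloaddition of an azimine to an alkyne.

I read the structures next. N7 carries a methyl group and a double bond to N3. N3 carries the second methyl group and the formal positive charge. N9 carries the formal negative charge and the trifluoroacetyl group. C1 is the terminal alkyne carbon with its hydrogen. C5 is the alkyne carbon joined to the furan ring. Partner A is `C/[N:7]=[N+:3](\C)[N-:9]C(=O)C(F)(F)F`, which bears N3, N7 and N9, and partner B is `[CH:1]#[C:5]c1ccoc1`, which bears C1 and C5. Two bonds must form, N7-C1 and N9-C5. That closes a ring of five atoms: N7, N3, N9, C5 and C1. N7-N3 drops to a single bond. C1-C5 is drawn double in the product.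

Now the forecast, step by step. The forecaster reasoned that the trifluoroacetyl group would pull electron density from the nucleophilic end of the dipole. It reasoned that this pull should raise the barrier. The forecaster expected the furan to be a weak donor into the alkyne. It thought the alkyne should be a reluctant partner because its linear geometry must bend along the path. The forecaster guessed one definite barrier from these points.

Then the geometry. The forecaster reasoned that N7-C1 should be the more advanced bond because C1 is the unsubstituted terminal carbon. It argued that N9-C5 should trail because C5 carries the furan ring and N9 carries the acyl group. It also reasoned that the acylated nitrogen would be a weaker nucleophile than its formal charge alone would indicate. The forecaster guessed a distance for each forming bond, with N7-C1 the shorter of the pair. It judged that the alkyne should already be strongly bent at the saddle point. It concluded that the transition state would be central.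

I turn to the calculation and take the lengths one at a time. The optimised saddle point has N7-C1 at 1.92 Å at the transition state. The forecast of 2.15 Å for N7-C1 came out 0.23 Å too long. At the other end of the chain, the same structure has N9-C5 at 2.67 Å. The forecast of 2.35 Å for N9-C5 came out 0.32 Å too short. I need the end point for scale. The path finishes with N7-C1 at 1.42 Å at the product end of the path and N9-C5 at 1.45 Å.

Lengths alone do not finish the question, so I go to bond orders. Bond orders are Wiberg bond orders in the IAO basis and charges are IAO charges, at B3LYP-D3(BJ)/def2-SVP. The forming bonds show an N7-C1 bond order of 0.45 at the transition state and an N9-C5 bond order of 0.13. The nitrogen chain and the alkyne unit carry an N7-N3 bond order of 1.31, an N3-N9 bond order of 1.24 and a C1-C5 bond order of 2.39.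

How far have the forming bonds come? N7-C1 stands at 41% of its change in bond order. N9-C5 stands at 13% of its change in bond order. On average the two forming bonds stand at 27% of their change in bond order. The blind forecast that the transition state would be central does not hold: this is an early transition state. Along the path N9-C5 lags behind N7-C1.

Which way does charge go? The orbitals come next. The gap from the HOMO of partner B to the LUMO of partner A at B3LYP-D3(BJ)/def2-SVP, 4.1 eV, is smaller than the gap from the HOMO of partner A to the LUMO of partner B at B3LYP-D3(BJ)/def2-SVP, 6.5 eV. At the saddle point, partner B has given up 0.09 e of charge at the transition state, and partner A has taken up 0.09 e of charge at the transition state. On N7 I set -0.24 e on N7 at the reactant end of the path beside -0.16 e on N7 at the transition state. On the terminal carbon I set -0.26 e on C1 at the reactant end of the path beside -0.18 e on C1 at the transition state.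

Now for energies: energies are given in electronic energy at M06-2X/def2-TZVP//B3LYP-D3(BJ)/def2-SVP in the gas phase, unless something else is named, and a barrier is counted from the separated molecules. Across the whole step the calculation gives a -57.9 kcal/mol reaction energy in electronic energy between the separate, relaxed molecules of the two sides at M06-2X/def2-TZVP//B3LYP-D3(BJ)/def2-SVP in the gas phase. Each partner pays to reach its saddle-point shape. The electronic distortion energy of partner A at B3LYP-D3(BJ)/def2-SVP in the gas phase, 9.2 kcal/mol, and that of partner B, 8.4 kcal/mol, are about the same. The two partners then meet with an electronic interaction energy of -10.8 kcal/mol between the two distorted partners at the transition state at B3LYP-D3(BJ)/def2-SVP in the gas phase.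

The barrier is my last question. With the saddle point and the minima on both sides kept as optimised at B3LYP-D3(BJ)/def2-SVP, the barrier in electronic energy above the separated molecules in the gas phase comes to 6.7 kcal/mol at B3LYP-D3(BJ)/def2-SVP, 6.1 kcal/mol at B3LYP-D3(BJ)/6-31G(d), 13.2 kcal/mol at M06-2X/6-311+G(d,p), 11.7 kcal/mol at ωB97X-D/def2-SVP and 16.2 kcal/mol at M06-2X/def2-TZVP. The blind forecast of 18.0 kcal/mol for the barrier in electronic energy above the separated molecules at M06-2X/def2-TZVP//B3LYP-D3(BJ)/def2-SVP in the gas phase came out 1.8 kcal/mol too high, which counts as a hit.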